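`Cl[C:3]([C@@H:4](c1ccccc1)[CH2:2][CH:1]=[CH2:9])=[CH2:5]`

How high is the barrier of this step, and how much does that number depend on the level of theory?

Let us begin with the drawing. C4 carries a phenyl ring and one hydrogen. It is bonded to C3, which carries the chlorine and a double bond to the methylene end C5. C4 is also bonded to C2, a methylene group attached to C1, and C1 has a double bond to the methylene end C9. Here is the step: `Cl[C:3]([C@@H:4](c1ccccc1)[CH2:2][CH:1]=[CH2:9])=[CH2:5]>>Cl/[C:3](=[CH:4]\c1ccccc1)[CH2:5][CH2:9][CH:1]=[CH2:2]`. The step drawn here, read from left to right, is a Cope rearrangement.

Reading the two sides against each other, C9-C5 forms and C2-C4 breaks. C1-C2 rises to a double bond, and so does C4-C3, while C9-C1 and C3-C5 each drop to a single bond. In the product C4 carries the phenyl ring and C3 the chlorine, now joined by a double bond. At the saddle point the reacting atoms form a ring of six atoms, in a chair shape. That saddle point and the minima on both sides were optimised at B3LYP-D3(BJ)/def2-SVP in the gas phase, and every other level here is a single point on those geometries. Two questions are open. What does going to each other level do to the barrier? And what height does each level give?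

What follows is electronic energy at B3LYP-D3(BJ)/def2-SVP in the gas phase, with each barrier counted from the reactant at its lowest located minimum, wherever nothing else is named.

Take the shifts one level at a time, one functional after another. Changing the basis set comes first: with B3LYP-D3(BJ)/def2-SVP as the reference, B3LYP-D3(BJ)/def2-TZVP//B3LYP-D3(BJ)/def2-SVP moves the barrier, counted from the reactant at its lowest located minimum, by no more than 0.2 kcal/mol, in electronic energy in the gas phase: the two values count as about the same. The dispersion term is the next thing to look at on its own: at B3LYP-D3(BJ)/def2-SVP, in electronic energy, the D3(BJ) dispersion term lowers the barrier, counted from the reactant at its lowest located minimum, by 2.0 kcal/mol. Leaving that term out and changing the basis set as well brings us to B3LYP/6-31G(d), and with B3LYP-D3(BJ)/def2-SVP as the reference, B3LYP/6-31G(d)//B3LYP-D3(BJ)/def2-SVP gives a barrier, counted from the reactant at its lowest located minimum, that is 1.1 kcal/mol higher, in electronic energy in the gas phase. Next stands a different functional on the reference basis set: with B3LYP-D3(BJ)/def2-SVP as the reference, PBE0-D3(BJ)/def2-SVP//B3LYP-D3(BJ)/def2-SVP gives a barrier, counted from the reactant at its lowest located minimum, that is 1.5 kcal/mol higher, in electronic energy in the gas phase. Last comes a level that differs in both functional and basis set, and with B3LYP-D3(BJ)/def2-SVP as the reference, M06-2X/6-31G(d)//B3LYP-D3(BJ)/def2-SVP gives a barrier, counted from the reactant at its lowest located minimum, that is 3.6 kcal/mol higher, in electronic energy in the gas phase.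

Now the heights themselves, in the same order. The geometry's own level stands at the start, with a barrier of 29.1 kcal/mol above the reactant at its lowest located minimum, in electronic energy at B3LYP-D3(BJ)/def2-SVP in the gas phase. Next in line is a barrier of 29.3 kcal/mol above the reactant at its lowest located minimum, in electronic energy at B3LYP-D3(BJ)/def2-TZVP//B3LYP-D3(BJ)/def2-SVP in the gas phase. Leaving out the dispersion term, the calculation arrives at a barrier of 31.1 kcal/mol above the reactant at its lowest located minimum, in electronic energy at B3LYP/def2-SVP//B3LYP-D3(BJ)/def2-SVP in the gas phase. The following single point yields a barrier of 30.2 kcal/mol above the reactant at its lowest located minimum, in electronic energy at B3LYP/6-31G(d)//B3LYP-D3(BJ)/def2-SVP in the gas phase. The next functional brings a barrier of 30.6 kcal/mol above the reactant at its lowest located minimum, in electronic energy at PBE0-D3(BJ)/def2-SVP//B3LYP-D3(BJ)/def2-SVP in the gas phase. The series closes on a barrier of 32.7 kcal/mol above the reactant at its lowest located minimum, in electronic energy at M06-2X/6-31G(d)//B3LYP-D3(BJ)/def2-SVP in the gas phase.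

Now the reaction energies, in that order again. The geometry's own level has a reaction energy that comes to -4.7 kcal/mol between the reactant and the product, each at its lowest located minimum, in electronic energy at B3LYP-D3(BJ)/def2-SVP in the gas phase. Beside it stands a reaction energy that comes to -4.1 kcal/mol between the reactant and the product, each at its lowest located minimum, in electronic energy at B3LYP-D3(BJ)/def2-TZVP//B3LYP-D3(BJ)/def2-SVP in the gas phase. Next comes a reaction energy that comes to -6.7 kcal/mol between the reactant and the product, each at its lowest located minimum, in electronic energy at B3LYP/def2-SVP//B3LYP-D3(BJ)/def2-SVP in the gas phase. After that the calculation has a reaction energy that comes to -6.6 kcal/mol between the reactant and the product, each at its lowest located minimum, in electronic energy at B3LYP/6-31G(d)//B3LYP-D3(BJ)/def2-SVP in the gas phase. Then comes a reaction energy that comes to -4.8 kcal/mol between the reactant and the product, each at its lowest located minimum, in electronic energy at PBE0-D3(BJ)/def2-SVP//B3LYP-D3(BJ)/def2-SVP in the gas phase. The series closes on a reaction energy that comes to -3.1 kcal/mol between the reactant and the product, each at its lowest located minimum, in electronic energy at M06-2X/6-31G(d)//B3LYP-D3(BJ)/def2-SVP in the gas phase.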